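`CC(=O)[N-:6][N+:3](C)=[CH2:1].CC(=O)[C:9]#[CH:2]`

The bonds to be made are C1-C9 and N6-C2, and the bonds to be reduced in order are C1-N3 and C9-C2, all of them labelled in `CC(=O)[N-:6][N+:3](C)=[CH2:1].CC(=O)[C:9]#[CH:2]>>CC(=O)[N:6]1[N:3](C)[CH2:1][C:9](C(C)=O)=[CH:2]1`. The step drawn here, read from left to right, is a 1,3-dipolar cycloaddition of an azomethine imine to an alkyne. The azomethine imine `CC(=O)[N-:6][N+:3](C)=[CH2:1]` is an open chain of three reacting atoms, C1, N3 and N6. C1 is a methylene end, bearing two hydrogens and double-bonded to N3. N3 carries the formal positive charge and a methyl group, and it is singly bonded to N6. N6 carries the formal negative charge and an acetyl group, whose carbonyl carbon is bonded directly to N6. The alkyne `CC(=O)[C:9]#[CH:2]` offers two reacting atoms, C9 and C2, joined by a triple bond. C2 is the terminal carbon and bears one hydrogen. C9 is the inner carbon and bears the second acetyl group of the reaction, also attached through its carbonyl carbon. The two molecules are linked at both ends of the chain: the methylene end C1 bonds to the acetyl-bearing carbon C9, and the acetyl-bearing nitrogen N6 bonds to the terminal carbon C2. C1-C9 forms as a new bond between two carbons, and N6-C2 forms as a new bond between nitrogen and carbon. The double bond C1-N3 drops to a single bond. The triple bond C9-C2 drops to a double bond. Neither pair of atoms comes apart, and no bond breaks in this step. The product `CC(=O)[N:6]1[N:3](C)[CH2:1][C:9](C(C)=O)=[CH:2]1` holds a new five-membered ring of N6, N3, C1, C9 and C2, and it bears no formal charges. B3LYP-D3(BJ)/def2-SVP, gas phase, for energies, geometries and harmonic frequencies alike; in this class two molecules meet at the saddle point, and both barriers count from the separated molecules. Zero-point energy is what a molecule's vibrations keep at absolute zero; a barrier takes in its change from starting point to saddle point. The barrier goes from 2.0 kcal/mol in electronic energy to 3.1 kcal/mol with zero-point energy: by +1.1 kcal/mol. In the 54 reactions counted for this class the median correction is +1.0 kcal/mol, four in five from +0.7 kcal/mol to +1.2 kcal/mol. A margin of 0.3 kcal/mol around the electronic barrier plus 1.0 kcal/mol took in at least four in five of these reactions: keep it for a further reaction. Here: 2.0 kcal/mol plus 1.0 kcal/mol makes 3.0 kcal/mol, against 3.1 kcal/mol computed: 0.1 kcal/mol apart, inside the margin.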